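Student: Here is `C[O:3][CH2:1][N:4](C)[NH:5]C>>C[O:3][N:4](C)[CH2:1][NH:5]C`. How high a barrier does the swap of the methoxy and methylamino groups face, and what does its transition state look like?

Tutor: Let us begin with somebody who saw only the drawn structures. The forecaster pictured the step as a double migration across the bond between C1 and N4, which stays in place throughout. The methoxy group would move from carbon to nitrogen, and the methylamino group would move the other way. The forecaster reasoned that the two groups have to pass each other within a ring of four atoms, and it reasoned that poor orbital overlap in such an array should make the passage costly. Some relief was expected from the lone pairs on the nitrogen and oxygen atoms. The forecaster thought that the bond between the two nitrogen atoms should be cheap to stretch. With no solvent to support separated charges, the forecaster assumed that everything would have to happen in one concerted event, and it expected a barrier of the kind usual for such double shifts. For the geometry, the forecaster guessed that both bonds at N4 would be caught midway, the old one stretched and the new one still open, at equal lengths. The forecaster judged that the trade of bond types should leave the energy nearly unchanged, so it expected a transition state in the middle of the path.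

Now the calculation, one thing after the other. Read the structures once more: in `C[NH:5][N:4](C)[CH2:1][O:3]C` the bonds C1-O3 and N4-N5 break, and in `C[NH:5][CH2:1][N:4](C)[O:3]C` the bonds C1-N5 and N4-O3 are new. The reacting atoms form a ring of four atoms at the saddle point, whose vibrational analysis has a single imaginary frequency of 735i cm-1.

Take the bond between the nitrogen atoms. The optimised structures have N4-N5 measuring 1.41 Å at the reactant end of the path and N4-N5 measuring 1.72 Å at the transition state. The forecast of 1.95 Å for N4-N5 came out 0.23 Å too long.

Next comes the contact between the methoxy oxygen and its new partner. The saddle point shows N4-O3 measuring 2.30 Å, against N4-O3 measuring 1.41 Å at the product end of the path. On this distance, the blind forecast of 1.95 Å for N4-O3 at the transition state came out 0.35 Å too short.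

The two bonds at carbon complete the ring, with C1-O3 measuring 2.13 Å and C1-N5 measuring 1.57 Å.

How far has each bond come? A word on the scheme is needed here: the charges are IAO charges and the bond orders are of Wiberg's kind, in the IAO basis, at B3LYP-D3(BJ)/def2-SVP. In these terms, C1-O3 has covered 84% of the way to its product bond order at the transition state, and C1-N5 has covered 72% of the way to its product bond order. For the pair at N4, N4-N5 has covered 37% of the way to its product bond order, while N4-O3 has covered 17% of the way to its product bond order. The oxygen atom carries -0.38 e on O3 at the reactant end of the path and -0.68 e on O3 at the transition state. Over the whole ring, the four forming and breaking bonds have made 52% of their change in bond order on average. As to where the saddle point sits, the blind forecast that the transition state would be central holds: the transition state is central.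

That leaves your question about the height. A convention comes before any energy: energies are given in electronic energy at ωB97M-V/def2-TZVP//B3LYP-D3(BJ)/def2-SVP in the gas phase, unless something else is named, and a barrier is counted from the minimum at the reactant end of the path. The two ends of the path are separated by a 13.9 kcal/mol reaction energy in electronic energy between the minima at the two ends of the path at ωB97M-V/def2-TZVP//B3LYP-D3(BJ)/def2-SVP in the gas phase. At this level, the step came out more uphill than the forecaster's guess of a nearly unchanged energy. Two other functionals were tried on the same geometries, and one of them yields a barrier of 86.7 kcal/mol in electronic energy above the minimum at the reactant end of the path at B3LYP-D3(BJ)/def2-SVP in the gas phase. The other yields a barrier of 89.5 kcal/mol in electronic energy above the minimum at the reactant end of the path at M06-2X/def2-TZVP//B3LYP-D3(BJ)/def2-SVP in the gas phase. The reference method arrives at a barrier of 87.5 kcal/mol in electronic energy above the minimum at the reactant end of the path at ωB97M-V/def2-TZVP//B3LYP-D3(BJ)/def2-SVP in the gas phase. The blind forecast of 50.0 kcal/mol for the barrier in electronic energy above the minimum at the reactant end of the path at ωB97M-V/def2-TZVP//B3LYP-D3(BJ)/def2-SVP in the gas phase came out 37.5 kcal/mol too low.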